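The structures in `O=C1CC[N+:9](=[CH2:1])[N-:2]1.CCC[C:4]#[C:5]C>>CCC[C:4]1=[C:5](C)[N:2]2C(=O)CC[N:9]2[CH2:1]1` place two hydrogens on C1, which is double bonded to the positively charged N9. The negatively charged N2 stands next to the carbonyl group of the five-membered ring, and N9 and N2 are neighbours in that ring. On the other partner, C4 bears a propyl group and C5 bears a methyl group. Two bonds form, C1-C4 and N2-C5. C1-N9 drops to a single bond and C4-C5 drops to a double bond. The product is a bicycle of two five-membered rings that share a nitrogen-nitrogen bond.

The step drawn here, read from left to right, is a 1,3-dipolar cycloaddition of an azomethine imine to an alkyne.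

The forecaster judged the dipole to be reactive. It reasoned that C1 should be open to approach. The forecaster thought that the alkyne was unactivated. It reasoned that the two alkyl groups should raise the frontier orbitals of the alkyne only mildly. The forecaster expected a fair cost for bending the linear alkyne. It expected a barrier above that of a cycloaddition with an electron-poor partner. The forecaster expected the reaction energy to be negative. It argued that two pi bonds would be traded for two strong sigma bonds. It expected the charge separation of the dipole to be quenched. The forecaster thought that loss of the dipole's delocalization should trim the gain.

The level is ωB97M-V/def2-TZVP//B3LYP-D3(BJ)/def2-SVP in the gas phase, the energies are given in electronic energy and a barrier is counted from the separated molecules, unless something else is named. The calculation finds a 10.7 kcal/mol barrier at ωB97M-V/def2-TZVP//B3LYP-D3(BJ)/def2-SVP in the gas phase, in electronic energy, above the separated molecules. The blind forecast of 21.0 kcal/mol for the barrier in electronic energy above the separated molecules at ωB97M-V/def2-TZVP//B3LYP-D3(BJ)/def2-SVP in the gas phase lies 10.3 kcal/mol over the calculated value.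

The same saddle point can be quoted in other kinds of energy. Zero-point energy brings an 11.9 kcal/mol barrier at ωB97M-V/def2-TZVP//B3LYP-D3(BJ)/def2-SVP in the gas phase, in electronic energy with zero-point energy, above the separated molecules. Enthalpy comes out as an 11.3 kcal/mol barrier at ωB97M-V/def2-TZVP//B3LYP-D3(BJ)/def2-SVP in the gas phase, in enthalpy, above the separated molecules. The step to free energy yields a 25.9 kcal/mol barrier at ωB97M-V/def2-TZVP//B3LYP-D3(BJ)/def2-SVP in the gas phase, in free energy (harmonic, 1 atm), above the separated molecules. The treatment of low modes after Grimme gives each vibration an entropy between that of a harmonic oscillator and that of a free rotor, closer to the rotor the softer the vibration, while zero-point energy and enthalpy stay harmonic. That treatment yields a 25.9 kcal/mol barrier at ωB97M-V/def2-TZVP//B3LYP-D3(BJ)/def2-SVP in the gas phase, in free energy (low modes after Grimme, 1 atm), above the separated molecules. Passing to the molar standard state brings a 24.0 kcal/mol barrier at ωB97M-V/def2-TZVP//B3LYP-D3(BJ)/def2-SVP in the gas phase, in free energy (low modes after Grimme, 1 M), above the separated molecules.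

The count can also start elsewhere, and the comparison returns to electronic energy for this. The two partners form a complex at the reactant end of the path. Counting from that minimum brings an 18.0 kcal/mol barrier at ωB97M-V/def2-TZVP//B3LYP-D3(BJ)/def2-SVP in the gas phase, in electronic energy, above the complex of the two partners.

The path closes with a reaction energy of -48.1 kcal/mol at ωB97M-V/def2-TZVP//B3LYP-D3(BJ)/def2-SVP in the gas phase, in electronic energy, between the minima at the two ends of the path. The geometry's functional gives a reaction energy of -48.4 kcal/mol at B3LYP-D3(BJ)/def2-SVP in the gas phase, in electronic energy, between the minima at the two ends of the path. The calculation also holds a reaction energy of -58.6 kcal/mol at ωB97M-V/def2-TZVP//B3LYP-D3(BJ)/def2-SVP in the gas phase, in electronic energy, between the separate, relaxed molecules of the two sides. The blind forecast of -46.0 kcal/mol for the reaction energy in electronic energy between the separate, relaxed molecules of the two sides at ωB97M-V/def2-TZVP//B3LYP-D3(BJ)/def2-SVP in the gas phase lies 12.6 kcal/mol over the calculated value.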